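Right, structures before anything else. The drawn reaction is `Clc1cccc([C:3]2([C:6](=[O:8])[N-:1][Cl:2])CC2)c1>>Clc1cccc([C:3]2([N:1]=[C:6]=[O:8])CC2)c1.[Cl-:2]`. The drawing has a three-membered ring of carbons. C3 belongs to that ring, and it also carries a chlorophenyl group and the carbonyl carbon C6. C6 holds O8 by a double bond and N1 by a single bond. N1 bears the negative charge and the chlorine Cl2. On the right, N1 stands on C3, C6 sits between N1 and O8, and Cl2 is a free chloride ion. That settles the bookkeeping. C3-N1 forms. C3-C6 breaks. N1-Cl2 breaks. C6-N1 rises to a double bond. As drawn, from left to right, this step is a Hofmann rearrangement of an N-haloamide anion to an isocyanate and a halide ion.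

I have one saddle point to think about, and its height can be quoted in several ways. I ask plainly. How high is it? What happens to the number when I change the kind of energy? From which point do I count? I take these in turn.

I fix the convention now: unless something else is named, barriers are counted from the reactant at its lowest located minimum and given in electronic energy, in a conductor-like polarizable continuum model of water, at ωB97M-V/def2-TZVP//B3LYP-D3(BJ)/ma-def2-SVP (with p functions on hydrogen); the geometries were optimised in that medium too. I begin with the bare electronic energy. The calculation gives the step a barrier that comes to 20.8 kcal/mol above the reactant at its lowest located minimum, in electronic energy at ωB97M-V/def2-TZVP//B3LYP-D3(BJ)/ma-def2-SVP (with p functions on hydrogen) in a conductor-like polarizable continuum model of water.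

Next I add zero-point energy. That brings me to a barrier that comes to 19.2 kcal/mol above the reactant at its lowest located minimum, in electronic energy with zero-point energy at ωB97M-V/def2-TZVP//B3LYP-D3(BJ)/ma-def2-SVP (with p functions on hydrogen) in a conductor-like polarizable continuum model of water. I move on to enthalpy. The step now has a barrier that comes to 19.4 kcal/mol above the reactant at its lowest located minimum, in enthalpy at ωB97M-V/def2-TZVP//B3LYP-D3(BJ)/ma-def2-SVP (with p functions on hydrogen) in a conductor-like polarizable continuum model of water.

The free energy of activation is the difference in free energy between the saddle point and the reactant, the quantity that enters the rate of the step. Here I write down a barrier that comes to 19.3 kcal/mol above the reactant at its lowest located minimum, in free energy (harmonic, 1 atm) at ωB97M-V/def2-TZVP//B3LYP-D3(BJ)/ma-def2-SVP (with p functions on hydrogen) in a conductor-like polarizable continuum model of water.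

The low modes are my next item. Treated after Grimme, they bring a barrier that comes to 19.0 kcal/mol above the reactant at its lowest located minimum, in free energy (low modes after Grimme, 1 atm) at ωB97M-V/def2-TZVP//B3LYP-D3(BJ)/ma-def2-SVP (with p functions on hydrogen) in a conductor-like polarizable continuum model of water.

Then the standard state. I go back to the harmonic treatment and move the standard state, and the calculation reports a barrier that comes to 19.3 kcal/mol above the reactant at its lowest located minimum, in free energy (harmonic, 1 M) at ωB97M-V/def2-TZVP//B3LYP-D3(BJ)/ma-def2-SVP (with p functions on hydrogen) in a conductor-like polarizable continuum model of water. With the low modes after Grimme once more, I note a barrier that comes to 19.0 kcal/mol above the reactant at its lowest located minimum, in free energy (low modes after Grimme, 1 M) at ωB97M-V/def2-TZVP//B3LYP-D3(BJ)/ma-def2-SVP (with p functions on hydrogen) in a conductor-like polarizable continuum model of water.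

Now the zero of the count. Up to here every number starts from the reactant at its lowest located minimum. The path also has a minimum of its own at its reactant end. Counted from that point, the step has a barrier that comes to 20.9 kcal/mol above the minimum at the reactant end of the path, in electronic energy at ωB97M-V/def2-TZVP//B3LYP-D3(BJ)/ma-def2-SVP (with p functions on hydrogen) in a conductor-like polarizable continuum model of water.

Last question: where does the step lead? The step shows a reaction energy of -36.0 kcal/mol between the minima at the two ends of the path, in electronic energy at ωB97M-V/def2-TZVP//B3LYP-D3(BJ)/ma-def2-SVP (with p functions on hydrogen) in a conductor-like polarizable continuum model of water. The path carries a reaction energy of -44.2 kcal/mol between the minima at the two ends of the path, in electronic energy at B3LYP-D3(BJ)/ma-def2-SVP (with p functions on hydrogen) in a conductor-like polarizable continuum model of water.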